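`[H]/[N:3]=[CH:2]/[CH:5](N)[N:7](N=C)[NH2:8]`

Let us start with the ring of six atoms that the reacting atoms form at the saddle point: N3, C2, C5, N7, N8 and H8. You can trace it in the reactant `[H]/[N:3]=[CH:2]/[CH:5](N)[N:7](N=C)[NH2:8]`. N3 is the imine nitrogen, doubly bonded to C2. C2 is joined to C5, the carbon that carries an amino group. C5 is joined to N7, and N7 holds the amino nitrogen N8, which bears H8. What closes the ring? The contact between H8 and N3.

Now walk round it with me. The N3-H8 bond forms, and the H8-N8 bond breaks. The C5-N7 bond breaks, so the molecule comes apart into two fragments. N7-N8 rises to a double bond, C5-C2 rises to a double bond, and N3-C2 drops to a single bond. What is left? One fragment is `[H]/[N:8]=[N:7]/N=C`, which keeps N7 and N8. The other is `N/[CH:5]=[CH:2]\[NH2:3]`, which keeps C5, C2 and N3 and now holds the former H8 on N3.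

The saddle point and the minima on both sides of it were optimised at B3LYP-D3(BJ)/def2-SVP. Every other level you meet today is a single point on those structures. That leaves you with questions. How high is the barrier at the level of the geometries? What does each of the other levels give for it? What do they give for the reaction energy? By how much does each barrier differ from the one at the level of the geometries?

Before any energy, the convention: unless something else is named, an energy here is an electronic energy at B3LYP-D3(BJ)/def2-SVP in the gas phase, and a barrier is counted from the minimum at the reactant end of the path.

Barriers come at the head of our list. On the question of the height, keeping the structures of the saddle point and of the minima on both sides as B3LYP-D3(BJ)/def2-SVP gave them, the barrier in electronic energy above the minimum at the reactant end of the path in the gas phase is 24.9 kcal/mol at B3LYP-D3(BJ)/def2-SVP, 25.5 kcal/mol at B3LYP/def2-SVP, 32.6 kcal/mol at M06-2X/def2-TZVP and 34.0 kcal/mol at ωB97M-V/def2-TZVP.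

Next, the reaction energies, in the same order of levels. The geometries' own level yields a reaction energy of 4.8 kcal/mol in electronic energy between the minima at the two ends of the path at B3LYP-D3(BJ)/def2-SVP in the gas phase. Beside it stands a reaction energy of 1.8 kcal/mol in electronic energy between the minima at the two ends of the path at B3LYP/def2-SVP//B3LYP-D3(BJ)/def2-SVP in the gas phase. Then you have a reaction energy of 5.0 kcal/mol in electronic energy between the minima at the two ends of the path at M06-2X/def2-TZVP//B3LYP-D3(BJ)/def2-SVP in the gas phase. The list closes with a reaction energy of 4.1 kcal/mol in electronic energy between the minima at the two ends of the path at ωB97M-V/def2-TZVP//B3LYP-D3(BJ)/def2-SVP in the gas phase.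

Now the shifts of the barrier, each taken against the level of the geometries. What happens at the nearest neighbour in name? There, going from B3LYP-D3(BJ)/def2-SVP to B3LYP/def2-SVP//B3LYP-D3(BJ)/def2-SVP, in electronic energy in the gas phase, moves the barrier, counted from the minimum at the reactant end of the path, by 0.6 kcal/mol, which counts as about the same. For the next level in the list, going from B3LYP-D3(BJ)/def2-SVP to M06-2X/def2-TZVP//B3LYP-D3(BJ)/def2-SVP, in electronic energy in the gas phase, raises the barrier, counted from the minimum at the reactant end of the path, by 7.7 kcal/mol. And for the remaining one, going from B3LYP-D3(BJ)/def2-SVP to ωB97M-V/def2-TZVP//B3LYP-D3(BJ)/def2-SVP, in electronic energy in the gas phase, raises the barrier, counted from the minimum at the reactant end of the path, by 9.1 kcal/mol.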